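`C[C:3]#[N+:5][C-:6](c1ccccc1F)[CH:8]=[C:2](C)[CH3:10]`

The bonds to be made and broken are H10-C3 and H10-C10, and the drawn reaction is the place to check them: `C[C:3]#[N+:5][C-:6](c1ccccc1F)[CH:8]=[C:2](C)[CH3:10]>>C/[CH:3]=[N:5]/[C:6](c1ccccc1F)=[CH:8]\[C:2](C)=[CH2:10]`. H10-C3 forms and H10-C10 breaks, and nothing else is drawn as made or lost outright. The step drawn here, read from left to right, is a [1,6] shift of hydrogen from a methyl group, cis to the dipole on the far carbon of the vinyl group, to the nitrile carbon of a C-vinyl nitrile ylide, giving a 2-azatriene.

What else has to be known about the structures? C10 is a methyl carbon on C2, and C2 is doubly bonded to C8. C8 is joined to C6, the formally negative carbon, which carries the fluorophenyl ring and stands next to N5. N5 holds the formal positive charge and is triply bonded to C3. In the drawn product, C10-C2 rises to a double bond, C8-C6 rises to a double bond, C2-C8 drops to a single bond and C3-N5 drops to a double bond.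

That settles what changes and leaves open what it costs. How high is the barrier? Which of its several correct values is under discussion? How far does each value depend on the kind of energy, and how far on the method?

A height means nothing until its terms are fixed, and unless the sentence names something else, read every energy as electronic energy at ωB97M-V/def2-TZVP on geometries from B3LYP-D3(BJ)/def2-SVP in the gas phase and every barrier as measured from the reactant at its lowest located minimum. On those terms, the calculation finds a barrier that comes to 15.2 kcal/mol in electronic energy above the reactant at its lowest located minimum at ωB97M-V/def2-TZVP//B3LYP-D3(BJ)/def2-SVP in the gas phase.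

Does that height stand once the molecule vibrates? Zero-point energy enters next, and the step then has a barrier that comes to 12.9 kcal/mol in electronic energy with zero-point energy above the reactant at its lowest located minimum at ωB97M-V/def2-TZVP//B3LYP-D3(BJ)/def2-SVP in the gas phase.

Enthalpy is the next quantity to ask for. The enthalpy of activation is the difference in enthalpy between the saddle point and the reactant. For this step the computed value is a barrier that comes to 12.1 kcal/mol in enthalpy above the reactant at its lowest located minimum at ωB97M-V/def2-TZVP//B3LYP-D3(BJ)/def2-SVP in the gas phase.

What remains once free energy is the measure? The saddle point stands at a barrier that comes to 14.6 kcal/mol in free energy (harmonic, 1 atm) above the reactant at its lowest located minimum at ωB97M-V/def2-TZVP//B3LYP-D3(BJ)/def2-SVP in the gas phase.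

A careful reader then asks how the low modes were handled. Their treatment after Grimme yields a barrier that comes to 13.9 kcal/mol in free energy (low modes after Grimme, 1 atm) above the reactant at its lowest located minimum at ωB97M-V/def2-TZVP//B3LYP-D3(BJ)/def2-SVP in the gas phase.

Does the standard state matter as well? The two values for the second state are a barrier that comes to 14.6 kcal/mol in free energy (harmonic, 1 M) above the reactant at its lowest located minimum at ωB97M-V/def2-TZVP//B3LYP-D3(BJ)/def2-SVP in the gas phase and a barrier that comes to 13.9 kcal/mol in free energy (low modes after Grimme, 1 M) above the reactant at its lowest located minimum at ωB97M-V/def2-TZVP//B3LYP-D3(BJ)/def2-SVP in the gas phase.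

What about the method itself? The geometries stay as they are and only the energy evaluation changes: the barrier in electronic energy above the reactant at its lowest located minimum in the gas phase, always with the saddle point and the minima on both sides as optimised at B3LYP-D3(BJ)/def2-SVP, comes to 11.5 kcal/mol at B3LYP-D3(BJ)/def2-SVP, 12.4 kcal/mol at B3LYP/6-31G(d), 11.7 kcal/mol at B3LYP-D3(BJ)/6-31G(d), 10.9 kcal/mol at PBE0-D3(BJ)/def2-TZVP and 15.2 kcal/mol at ωB97M-V/def2-TZVP.

Each of these can be set against the level that produced the geometries. The opening comparison runs as follows: from B3LYP-D3(BJ)/def2-SVP to B3LYP/6-31G(d)//B3LYP-D3(BJ)/def2-SVP the barrier, counted from the reactant at its lowest located minimum, moves by 0.9 kcal/mol: the two values count as about the same; both barriers are in electronic energy in the gas phase. The next pair needs the same check, and from B3LYP-D3(BJ)/def2-SVP to B3LYP-D3(BJ)/6-31G(d)//B3LYP-D3(BJ)/def2-SVP the barrier, counted from the reactant at its lowest located minimum, moves by 0.2 kcal/mol: the two values count as about the same; both barriers are in electronic energy in the gas phase. A final pair remains, and from B3LYP-D3(BJ)/def2-SVP to PBE0-D3(BJ)/def2-TZVP//B3LYP-D3(BJ)/def2-SVP the barrier, counted from the reactant at its lowest located minimum, moves by 0.6 kcal/mol: the two values count as about the same; both barriers are in electronic energy in the gas phase.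

Where does the step lead? The path shows a -16.8 kcal/mol reaction energy in electronic energy between the minima at the two ends of the path at B3LYP-D3(BJ)/def2-SVP in the gas phase. The path also has a -22.9 kcal/mol reaction energy in electronic energy between the minima at the two ends of the path at ωB97M-V/def2-TZVP//B3LYP-D3(BJ)/def2-SVP in the gas phase.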